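`[CH2:8]=[N+:3]=[N-:2].CS[C:1](C)=[CH2:6]>>CS[C@@:1]1(C)[N:2]=[N:3][CH2:8][CH2:6]1`

`[CH2:8]=[N+:3]=[N-:2].C[C:1]([N+](=O)[O-])=[CH2:6]>>C[C@@:1]1([N+](=O)[O-])[N:2]=[N:3][CH2:8][CH2:6]1`

The two reactions shown share their class: either one, taken from left to right as drawn, is a 1,3-dipolar cycloaddition of a diazo compound to an alkene.

The single change between the two structures is the group on C1: a methylthio group in the methylthio member, a nitro group in the nitro member. The left-hand side of each reaction holds two separate molecules, the diazo compound with the chain C8, N3, N2 and the alkene with its double bond C6-C1. The right-hand side of each holds one molecule, a five-membered ring of C1, N2, N3, C8 and C6. In both members C8-C6 and N2-C1 form as new bonds, while C8-N3 drops to a single bond and C6-C1 drops to a single bond. The formal charges on N3 and N2 are gone on the right-hand side. The changed group stands on C1 on each side: on the left-hand side on an alkene carbon, on the right-hand side on the ring carbon bonded to N2, directly on an atom whose bonds change.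

What is compared throughout is the electronic reaction energy in the gas phase; reactants and products keep the structures optimised at B3LYP-D3(BJ)/def2-SVP, at whichever level their energy is computed; two reaction energies within 1.0 kcal/mol of each other are too close to call; otherwise the more negative one is named as the lower; both reaction energies are defined alike: the difference between the separate, relaxed molecules of the two sides, with the left-hand side subtracted.

For the reaction energy at B3LYP/def2-SVP the calculation returns -28.9 kcal/mol for the methylthio member and -27.8 kcal/mol for the nitro member: a difference of 1.1 kcal/mol, and the methylthio member lies lower.

The methylthio member has a reaction energy of -35.1 kcal/mol at B3LYP-D3(BJ)/def2-SVP, the nitro member one of -33.6 kcal/mol; the two differ by 1.5 kcal/mol, with the methylthio member the lower.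

The difference, the nitro member's reaction energy less the methylthio member's, is itself a reaction energy: that of a formal exchange, the nitro member's reaction run forwards and the methylthio member's run backwards.

Putting B3LYP-D3(BJ)/def2-SVP in place of B3LYP/def2-SVP shifts the methylthio member's reaction energy by -6.2 kcal/mol and the nitro member's by -5.8 kcal/mol; the difference between the two changes by 0.4 kcal/mol, from +1.1 kcal/mol to +1.5 kcal/mol.

For 132 pairs from 150 reactions of the class, a pair's difference changes by a median of 0.5 kcal/mol, against 6.6 kcal/mol for a reaction energy alone, both as sizes; in eight pairs out of ten the change is 1.1 kcal/mol or less; of 91 pairs with a lower member at B3LYP/def2-SVP, that member is still the lower at B3LYP-D3(BJ)/def2-SVP in 80, the other one in none, and the call is too close in 11; this pair is part of that count.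

On a further pair from this class, no correction is applied: the difference at B3LYP/def2-SVP is taken over at B3LYP-D3(BJ)/def2-SVP, and eight times out of ten that misses by 1.1 kcal/mol or less; in 80 of the 91 ranked pairs the lower member stays the same; one reaction energy alone shifts by 6.6 kcal/mol in the median, at least double the 0.5 kcal/mol of a difference; whether either level is right in itself, these counts do not say.

This pair's own difference changes by 0.4 kcal/mol between the two settings, within the rule's 1.1 kcal/mol; and the methylthio member keeps the lower reaction energy from B3LYP/def2-SVP to B3LYP-D3(BJ)/def2-SVP.

How often such an estimate holds was counted on some computed cases of the class; for further cases it may hold less often.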